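Student: If a paper quotes a barrier for this ring opening, how much does that number depend on the level named beside it?

Let us begin with the molecule itself, `C[C:9]1=[NH+][C-:3](N)[N:8](C)[CH2:5]1`. It is a ring in which the methylene carbon C5 is bonded to N8 on one side and to C9 on the other. N8 carries a methyl group and is also bonded to C3, the carbon drawn with a negative formal charge and bearing an amino group. C9 carries a methyl group and is drawn with a double bond to a protonated ring nitrogen, which holds the positive formal charge and links C9 to C3.

Now look at the product, `C[C:9](N/[C:3](N)=[N:8]/C)=[CH2:5]`. It is an open chain. C5-N8 breaks, and that is the only bond lost. C3-N8 rises to a double bond, the bond between C9 and the protonated nitrogen drops to a single bond, and C9-C5 rises to a double bond, leaving C5 as a terminal methylene end. Both formal charges are gone in the drawing. At the saddle point the reacting atoms form a ring of five atoms.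

The saddle point and the minima on both sides were optimised at B3LYP-D3(BJ)/def2-SVP; every other level is a single point on those geometries. Before any energy, the convention: unless something else is named, an energy here is an electronic energy at B3LYP-D3(BJ)/def2-SVP in the gas phase, and a barrier is counted from the minimum at the reactant end of the path.

What happens to the barrier when the dispersion term is left out? What happens on going to each of the two levels with the other basis set?

I take the shifts one level after another. According to the calculation, in electronic energy in the gas phase, the change from B3LYP-D3(BJ)/def2-SVP to B3LYP/def2-SVP//B3LYP-D3(BJ)/def2-SVP moves the barrier, counted from the minimum at the reactant end of the path, by 0.4 kcal/mol, which counts as about the same. Next, the calculation gives that in electronic energy in the gas phase, the change from B3LYP-D3(BJ)/def2-SVP to M06-2X/def2-TZVP//B3LYP-D3(BJ)/def2-SVP lowers the barrier, counted from the minimum at the reactant end of the path, by 2.6 kcal/mol. For the third level it gives that in electronic energy in the gas phase, the change from B3LYP-D3(BJ)/def2-SVP to ωB97M-V/def2-TZVP//B3LYP-D3(BJ)/def2-SVP lowers the barrier, counted from the minimum at the reactant end of the path, by 4.0 kcal/mol.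

How high, then, is the barrier itself in each case? The calculation finds that, with the saddle point and the minima on both sides kept as optimised at B3LYP-D3(BJ)/def2-SVP, the barrier in electronic energy above the minimum at the reactant end of the path in the gas phase comes to 7.4 kcal/mol at B3LYP-D3(BJ)/def2-SVP, 7.8 kcal/mol at B3LYP/def2-SVP, 4.7 kcal/mol at M06-2X/def2-TZVP and 3.3 kcal/mol at ωB97M-V/def2-TZVP.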